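The reaction as drawn is `c1(ccc(Cl)cc1)[C@@H]1[C@H](CN(C)CC1)/[CH:5]=[CH:7]/C(OC)=O.[cH:4]1o[cH:6][cH:2][cH:3]1>>C(OC)([C@@H:7]1[C@@H:5]([C@H]2CN(C)CC[C@@H]2c2ccc(Cl)cc2)[C@@H:4]2O[C@H:6]1[CH:2]=[CH:3]2)=O`. On the left stand the substrate and the furan. In the substrate, C5 and C7 share a double bond. C7 carries a methyl ester group, and C5 carries a six-membered ring that holds a methylated nitrogen and, on the ring carbon next to the point of attachment, a chlorophenyl group. The furan is a five-membered ring of one oxygen and the carbons C4, C3, C2 and C6. In the product, C5 is bonded to C4, C7 is bonded to C6, the oxygen bridges C4 and C6, and C2 and C3 share a double bond. Read from the drawing, C5-C4 forms and C7-C6 forms. C7-C5, C4-C3 and C2-C6 each drop to a single bond, and C3-C2 turns into a double bond.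

The reaction is a Diels-Alder reaction.

The forecaster saw the drawings, the bonds that change, the method and the questions, and no number. The forecaster reasoned that the ester group polarised the alkene and made C5 the electrophilic end. The forecaster expected the furan to donate electron density from its carbons next to the oxygen, so C5-C4 should be the shorter of the forming bonds. The forecaster reasoned that the ester group would stabilise some enolate-like character on C7, and that C7-C6 should be the longer one. The forecaster thought the large branched substituent on C5 would hinder approach at that carbon and would reduce the gap between the two lengths somewhat.

For the barrier, the forecaster pictured an unsubstituted acrylic ester with furan as the reference. The forecaster judged furan a poor diene because it had to give up its aromatic stabilisation. The forecaster assumed that the extra substituent on the alkene carbon would remove some electrophilicity and would add to the barrier. The forecaster thought the basic amine too remote to have more than a small influence. The forecaster reasoned that attraction between the furan and the large substrate would return some of the added cost.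

The source of both geometries and energies is OrbMol v2 (a neural network potential). The potential was fitted to ωB97M-V with def2-TZVPD. A small network taught on related steps at the potential's target DFT level corrected geometries and energies alike. Gas-phase electronic energy is meant, measured from the isolated molecules. For this step the computation yields a 19.0 kcal/mol barrier. The blind forecast of 19.0 kcal/mol for the barrier was right to the printed digit. The overall balance of the step is a reaction energy that comes to -13.5 kcal/mol between the separate, relaxed molecules of the two sides. The new bonds in the adduct appear with C5-C4 measuring 1.57 Å at the product end and C7-C6 measuring 1.57 Å at the product end of the path. A single initial conformer lies behind the barrier.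

GFN2-xTB gave both the charges and the Wiberg bond orders. The saddle point shows a C5-C4 bond order of 0.41 at the saddle and a C7-C6 bond order of 0.30. Between the alkene carbons stands a C7-C5 bond order of 1.42. The furan ring has a C4-C3 bond order of 1.29, a C3-C2 bond order of 1.55 and a C2-C6 bond order of 1.33. Between the two molecules, the substrate has taken up electron density at the transition state, and the furan has given up electron density at the saddle point.

The distances come next. The optimised saddle point shows C5-C4 measuring 2.04 Å. The forecast of 2.10 Å for C5-C4 was 0.06 Å too long. The bond at C6 shows C7-C6 measuring 2.22 Å at the saddle. The forecast of 2.35 Å for C7-C6 proved 0.13 Å too long. The carbonyl group on the alkene lies away from the diene (exo), and the other approach is not told here.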